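`CC(=O)[C:7]1=[CH:4][C@H:8](C)[C:2](=O)[O:1][CH2:3]1`

An acetyl group sits on C7 and a methyl group on C8 in the step `CC(=O)[C:7]1=[CH:4][C@H:8](C)[C:2](=O)[O:1][CH2:3]1>>CC(=O)[C:7](/[CH:4]=[CH:8]/C)=[CH2:3].O=[C:2]=[O:1]`. As drawn, from left to right, this step is a retro-hetero-Diels-Alder loss of carbon dioxide from a 3,6-dihydro-2-pyranone to a diene. The reactant is a six-membered cyclic ester with one carbon-carbon double bond in the ring. Within it, C2 is the carbonyl carbon of the ester, bonded to the ring oxygen O1 and to C8; O1 is bonded to the methylene carbon C3, and C3 to C7. C7 is joined by the ring double bond to C4, which bears one hydrogen. C8 bears one hydrogen beside its methyl group and is drawn as a stereocentre. On the product side stand two separate molecules: carbon dioxide, which holds C2 and O1 with the carbonyl oxygen, and an open-chain methyl ketone whose acetyl carbon is attached to C7 of the diene. Two bonds break: C8-C2 and C3-O1. The C7-C3 bond rises to a double bond, with C3 as a methylene end. The C8-C4 bond rises to a double bond, drawn trans, with the methyl group on C8 and C7 on C4. The C4-C7 bond drops to a single bond. The O1-C2 bond rises to a double bond in carbon dioxide. One set of geometries, optimised at B3LYP-D3(BJ)/def2-SVP, serves both levels; by reaction energy is meant the difference between the separate, relaxed molecules of the two sides; all energies are electronic energies in the gas phase. At B3LYP-D3(BJ)/def2-SVP this step's reaction energy is 4.1 kcal/mol; at B3LYP-D3(BJ)/def2-TZVP it is -2.2 kcal/mol: a shift of -6.3 kcal/mol; the two levels give the reaction energy opposite signs. For this class (492 counted steps), shifts run from -7.1 kcal/mol to -5.9 kcal/mol in eight cases of ten, with a median of -6.4 kcal/mol; among those counted, this step lies inside that span. Given a further step of the class, take 6.4 kcal/mol off the value at B3LYP-D3(BJ)/def2-SVP, and the result estimates that step's reaction energy at B3LYP-D3(BJ)/def2-TZVP, give or take 0.7 kcal/mol (how far that span reaches from its median); the margin tells how well the one level can stand in for the other in this class, not how accurate either is. On this step: 4.1 kcal/mol less 6.4 kcal/mol gives -2.3 kcal/mol; the calculation at B3LYP-D3(BJ)/def2-TZVP has -2.2 kcal/mol, 0.1 kcal/mol away, inside the margin. On the same geometries ωB97M-V/def2-TZVP gives this step a reaction energy of +4.1 kcal/mol. Whether the step is uphill or downhill therefore depends on the level.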